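I start with what sits on the reacting atoms. In `[S-:2][N+:6]#[C:4]C1CCC1`, C4 carries a cyclobutyl ring and is triple-bonded to N6. N6 bears the positive charge, and S2 at the end of the chain bears the negative one. In `[CH:7]#[C:5]C(C)(C)C`, C5 carries a tert-butyl group and C7 carries a hydrogen. I write the whole change down: `C1CC([C:4]#[N+:6][S-:2])C1.CC(C)(C)[C:5]#[CH:7]>>CC(C)(C)[c:5]1[c:4](C2CCC2)[n:6][s:2][cH:7]1`.

The step drawn here, read from left to right, is a 1,3-dipolar cycloaddition of a nitrile sulfide to an alkyne.

I mark the new bonds. C4-C5 forms and S2-C7 forms. The drawn product has a five-membered ring, with the cyclobutyl and tert-butyl groups on neighbouring ring carbons.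

Before any number, I go through the blind forecast. The forecaster judged the dipole soft and high in energy, so its barrier toward a plain alkyne should be low. It expected the neighbouring substituents to push that barrier somewhat higher. The forecaster reasoned that two pi bonds would be traded for two new sigma bonds. The forecaster mistakenly thought that the dipole would give up a weak sulfur-nitrogen linkage, though that bond is kept in the drawn product, and it expected a strongly exothermic step.

Now I need an energy. Unless something else is named, an energy here is an electronic energy at ωB97M-V/def2-TZVP on geometries from B3LYP-D3(BJ)/def2-SVP in the gas phase, and a barrier is counted from the separated molecules. The climb to the saddle point comes out as a 15.5 kcal/mol barrier in electronic energy above the separated molecules at ωB97M-V/def2-TZVP//B3LYP-D3(BJ)/def2-SVP in the gas phase. The blind forecast of 14.0 kcal/mol for the barrier in electronic energy above the separated molecules at ωB97M-V/def2-TZVP//B3LYP-D3(BJ)/def2-SVP in the gas phase lies 1.5 kcal/mol under the calculated value and counts as a hit.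

That is the bare electronic number, so I move through the other kinds of energy. With zero-point energy included, I get a 16.2 kcal/mol barrier in electronic energy with zero-point energy above the separated molecules at ωB97M-V/def2-TZVP//B3LYP-D3(BJ)/def2-SVP in the gas phase. Enthalpy brings a 15.9 kcal/mol barrier in enthalpy above the separated molecules at ωB97M-V/def2-TZVP//B3LYP-D3(BJ)/def2-SVP in the gas phase.

The free energy of activation is the free-energy difference between the saddle point and the separated molecules, the quantity that enters the rate constant.

The harmonic treatment gives a 28.4 kcal/mol barrier in free energy (harmonic, 1 atm) above the separated molecules at ωB97M-V/def2-TZVP//B3LYP-D3(BJ)/def2-SVP in the gas phase. Changing the treatment of the low modes brings a 29.1 kcal/mol barrier in free energy (low modes after Grimme, 1 atm) above the separated molecules at ωB97M-V/def2-TZVP//B3LYP-D3(BJ)/def2-SVP in the gas phase. Changing the standard state instead gives a 26.5 kcal/mol barrier in free energy (harmonic, 1 M) above the separated molecules at ωB97M-V/def2-TZVP//B3LYP-D3(BJ)/def2-SVP in the gas phase. With both changes I arrive at a 27.2 kcal/mol barrier in free energy (low modes after Grimme, 1 M) above the separated molecules at ωB97M-V/def2-TZVP//B3LYP-D3(BJ)/def2-SVP in the gas phase.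

I keep the geometries and swap the method. On the geometries optimised at B3LYP-D3(BJ)/def2-SVP, the saddle point's and those of the minima on both sides, the barrier in electronic energy above the separated molecules in the gas phase comes to 11.0 kcal/mol at B3LYP-D3(BJ)/def2-SVP, 15.8 kcal/mol at M06-2X/6-31G(d), 17.6 kcal/mol at M06-2X/def2-TZVP, 16.5 kcal/mol at ωB97X-D/6-311+G(d,p) and 15.5 kcal/mol at ωB97M-V/def2-TZVP. I take the shifts one at a time. In electronic energy in the gas phase, the change from B3LYP-D3(BJ)/def2-SVP to M06-2X/6-31G(d)//B3LYP-D3(BJ)/def2-SVP raises the barrier, counted from the separated molecules, by 4.8 kcal/mol. In electronic energy in the gas phase, the change from B3LYP-D3(BJ)/def2-SVP to M06-2X/def2-TZVP//B3LYP-D3(BJ)/def2-SVP raises the barrier, counted from the separated molecules, by 6.7 kcal/mol. In electronic energy in the gas phase, the change from B3LYP-D3(BJ)/def2-SVP to ωB97X-D/6-311+G(d,p)//B3LYP-D3(BJ)/def2-SVP raises the barrier, counted from the separated molecules, by 5.5 kcal/mol.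

Solvent comes last. Going from the gas phase to a conductor-like polarizable continuum model of acetonitrile at B3LYP-D3(BJ)/def2-SVP, in electronic energy, raises the barrier, counted from the separated molecules, by 3.7 kcal/mol, and going from the gas phase to the SMD (solvation model based on density) continuum model of acetonitrile at B3LYP-D3(BJ)/def2-SVP, in electronic energy, raises the barrier, counted from the separated molecules, by 4.0 kcal/mol. Going from the gas phase to a conductor-like polarizable continuum model of toluene at B3LYP-D3(BJ)/def2-SVP, in electronic energy, raises the barrier, counted from the separated molecules, by 1.9 kcal/mol, and going from the gas phase to the SMD (solvation model based on density) continuum model of toluene at B3LYP-D3(BJ)/def2-SVP, in electronic energy, raises the barrier, counted from the separated molecules, by 3.1 kcal/mol.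

Now I follow the step to its end, `CC(C)(C)c1csnc1C1CCC1`. The path closes with a reaction energy in electronic energy between the minima at the two ends of the path at ωB97M-V/def2-TZVP//B3LYP-D3(BJ)/def2-SVP in the gas phase that comes to -76.5 kcal/mol. I also note a reaction energy in electronic energy between the minima at the two ends of the path at B3LYP-D3(BJ)/def2-SVP in the gas phase that comes to -70.3 kcal/mol. The two sides give a reaction energy in electronic energy between the separate, relaxed molecules of the two sides at ωB97M-V/def2-TZVP//B3LYP-D3(BJ)/def2-SVP in the gas phase that comes to -82.1 kcal/mol. The blind forecast of -68.0 kcal/mol for the reaction energy in electronic energy between the separate, relaxed molecules of the two sides at ωB97M-V/def2-TZVP//B3LYP-D3(BJ)/def2-SVP in the gas phase lies 14.1 kcal/mol over the calculated value.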